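Exam question: trace the reaction `COC[N:3]=[N+:9]=[N-:6].CC(=O)N[C:8](C)=[CH2:2]>>COC[N:3]1[N:9]=[N:6][C@@:8](C)(NC(C)=O)[CH2:2]1` from the reactant end to the product end, and state how high its barrier stands.

At the transition state the reacting atoms form a ring of five atoms: N3, N9 and N6 from the azide, C8 and C2 from the alkene. The azide `COC[N:3]=[N+:9]=[N-:6]` is a chain of three nitrogen atoms: N3 carries the methoxymethyl group, N9 stands in the middle, and N6 closes the chain as its terminal atom. The alkene `[CH2:2]=[C:8](C)NC(C)=O` has its double bond between C8 and C2. C8 carries a methyl group and the nitrogen of the acetamide group, and C2 is a methylene end. In the drawn product `COC[N:3]1[CH2:2][C@:8](C)(NC(C)=O)[N:6]=[N:9]1` those same five atoms make up a ring, with N3 bonded to C2 and N6 bonded to C8. C8 now bears four different groups, and N3 keeps the methoxymethyl group. Two bonds form, N3-C2 and N6-C8. C2-C8 drops to a single bond, and N3-N9 drops to a single bond as well. Every atom of both reactants stays in the product.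

The step drawn here, read from left to right, is a 1,3-dipolar cycloaddition of an azide to an alkene.

By bond order is meant the Wiberg bond order in the IAO basis, by charge the IAO charge. Unless the sentence names something else, read every energy as electronic energy at B3LYP-D3(BJ)/def2-SVP in the gas phase and every barrier as measured from the complex of the two partners.

The atoms to watch are N3 and C2 on one side, N6 and C8 on the other: 1% of the way along the stretch of the path in which the bonds change, the electronic energy at B3LYP-D3(BJ)/def2-SVP in the gas phase lies 11.5 kcal/mol above the complex of the two partners; N3-C2 measures 2.49 Å (bond order 0.06), N6-C8 measures 2.66 Å (0.04). The path has a single stage.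

Where does the transition state lie? The transition state lies at 44% of the stretch of the path in which the bonds change. How far have the two forming bonds come there? At the transition state the two forming bonds stand, on average, at 36% of their change in bond order; under 40% counts as early and over 60% as late, so it is early; the per cent of the stretch measures something else, the place on the way. How high is the barrier at that place? The calculation arrives at a barrier that comes to 21.9 kcal/mol in electronic energy above the complex of the two partners at B3LYP-D3(BJ)/def2-SVP in the gas phase. Beside it stands a barrier that comes to 27.2 kcal/mol in electronic energy above the complex of the two partners at ωB97M-V/def2-TZVP//B3LYP-D3(BJ)/def2-SVP in the gas phase.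

The same two pairs, N3 with C2 and N6 with C8, are the ones to read at this place: 44% of the way along the stretch of the path in which the bonds change, the electronic energy at B3LYP-D3(BJ)/def2-SVP in the gas phase lies 21.9 kcal/mol above the complex of the two partners; N3-C2 measures 2.10 Å (bond order 0.36), N6-C8 measures 2.19 Å (0.32). The point at 44% of that stretch is not the path's end: its energy stands 41.0 kcal/mol above the minimum at the product end of the path. The step has a reaction energy that comes to -19.1 kcal/mol in electronic energy between the minima at the two ends of the path at B3LYP-D3(BJ)/def2-SVP in the gas phase.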